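`C[CH3:1].[H]/N=[C-:5]\[NH+:6]=[N:9]/C`

Two bonds have to form, C1-C5 and N9-H1, and one has to break, C1-H1. The reaction is `C[CH3:1].[H]/N=[C-:5]\[NH+:6]=[N:9]/C>>[H]/N=[C:5](\[NH:6][NH:9]C)[CH2:1]C`. In ethane, `C[CH3:1]`, C1 is a methyl carbon that carries H1. In the other molecule, `[H]/N=[C-:5]\[NH+:6]=[N:9]/C`, C5 is drawn with a negative formal charge and has two neighbours, the imine nitrogen and N6. N6 is drawn with a positive formal charge and a double bond to N9, which bears a methyl group. In the product `[H]/N=[C:5](\[NH:6][NH:9]C)[CH2:1]C` the ethyl group stands on C5, the former H1 stands on N9, and N6-N9 drops to a single bond. Both formal charges are gone. C5 and N9 are separated only by N6, so C1 and H1, bonded to each other in ethane, end on the two ends of a chain of three atoms. All of this happens in the same step.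

How high is the saddle point of this step, and how does the number depend on the level at which the energy is evaluated? As for the convention, barriers are counted from the separated molecules; unless something else is named they are given in electronic energy, in the gas phase, at B3LYP-D3(BJ)/def2-SVP. At the level that supplied the geometries, the optimised saddle point stands for a barrier of 21.5 kcal/mol in electronic energy above the separated molecules at B3LYP-D3(BJ)/def2-SVP in the gas phase. What remains when the dispersion correction is left out of this level? A single-point evaluation then yields a barrier of 27.1 kcal/mol in electronic energy above the separated molecules at B3LYP/def2-SVP//B3LYP-D3(BJ)/def2-SVP in the gas phase. Stated as a difference, at B3LYP-D3(BJ)/def2-SVP, in electronic energy, the D3(BJ) dispersion term lowers the barrier, counted from the separated molecules, by 5.6 kcal/mol. What does the third level, with another basis set as well, return? Its result is a barrier of 22.3 kcal/mol in electronic energy above the separated molecules at ωB97M-V/def2-TZVP//B3LYP-D3(BJ)/def2-SVP in the gas phase. Against the geometry's own level, in electronic energy in the gas phase, the change from B3LYP-D3(BJ)/def2-SVP to ωB97M-V/def2-TZVP//B3LYP-D3(BJ)/def2-SVP moves the barrier, counted from the separated molecules, by 0.8 kcal/mol, which counts as about the same.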